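Start with what sits on the reacting atoms. In `Fc1ccc([C:3]#[N+:8][CH2-:5])cc1` the fluorophenyl ring sits on C3, N8 stands between C3 and C5, and C5 is a bare methylene end that carries only its two hydrogens. In `COC(=O)OC[C:6]#[CH:9]` C9 is the terminal alkyne carbon with its one hydrogen, and C6 carries the methylene arm that leads on to the methyl carbonate. The three atoms C3, N8 and C5 have to close onto the two alkyne carbons. The alkyne can go on either way round, and that is the fork.

One way round is the path named substituted carbon at unsubstituted carbon, drawn as `Fc1ccc([C:3]#[N+:8][CH2-:5])cc1.COC(=O)OC[C:6]#[CH:9]>>COC(=O)OC[C:6]1=[CH:9][C:3](c2ccc(F)cc2)=[N:8][CH2:5]1`. On this path C3-C9 forms and C5-C6 forms. The aryl-bearing carbon meets the terminal alkyne carbon, and the bare methylene meets the carbon with the carbonate arm. The other way round is the path named substituted carbon at substituted carbon, drawn as `Fc1ccc([C:3]#[N+:8][CH2-:5])cc1.COC(=O)OC[C:6]#[CH:9]>>COC(=O)OC[C:6]1=[CH:9][CH2:5][N:8]=[C:3]1c1ccc(F)cc1`. Here C3-C6 forms and C5-C9 forms. The aryl-bearing carbon now meets the carbon with the carbonate arm, and the bare methylene meets the terminal carbon. Each product as drawn has a five-membered ring holding one nitrogen. In `COC(=O)OCC1=CC(c2ccc(F)cc2)=NC1` the aryl group and the arm stand on ring carbons with one ring carbon between them. In `COC(=O)OCC1=CCN=C1c1ccc(F)cc1` they stand on neighbouring ring carbons.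

The forecaster reasoned that the highest occupied orbital of the dipole would have a large lobe on C3. The forecaster expected that C9 would be the alkyne carbon with the larger vacant-orbital lobe. It argued that pairing C3 with C9 would also keep the fluorophenyl ring away from the carbonate arm. It thought that the bare C5 would bond to C6 at small expense. The forecaster expected that the path pairing C3 with C9 would have the lower barrier.

The level is ωB97M-V/def2-TZVP//B3LYP-D3(BJ)/def2-SVP in the gas phase and the energies are given in electronic energy, unless something else is named; a barrier is counted from the separated molecules. On the fork itself, the blind forecast that the substituted carbon at unsubstituted carbon path would have the lower barrier does not hold: the barrier in electronic energy above the separated molecules at ωB97M-V/def2-TZVP//B3LYP-D3(BJ)/def2-SVP in the gas phase on the substituted carbon at unsubstituted carbon path, 6.2 kcal/mol, and that on the substituted carbon at substituted carbon path, 5.4 kcal/mol, are about the same.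

Now to the saddle points. On the way to `COC(=O)OC[C:6]1=[CH:9][C:3](c2ccc(F)cc2)=[N:8][CH2:5]1`, C3-C9 at the transition state of the substituted carbon at unsubstituted carbon path, 2.42 Å, is shorter than C5-C6, 2.59 Å. On the way to `COC(=O)OC[C:6]1=[CH:9][CH2:5][N:8]=[C:3]1c1ccc(F)cc1`, C5-C9 at the transition state of the substituted carbon at substituted carbon path, 2.41 Å, is shorter than C3-C6, 2.52 Å. The bond orders are of Wiberg's kind, in the IAO basis and the charges are IAO charges, at B3LYP-D3(BJ)/def2-SVP. How far along the paths do these two structures stand? The transition state is early in both paths.

Back at the energies, the barrier in electronic energy above the separated molecules at ωB97M-V/def2-TZVP//B3LYP-D3(BJ)/def2-SVP in the gas phase of the substituted carbon at substituted carbon path and that of the substituted carbon at unsubstituted carbon path lie 0.8 kcal/mol apart, which counts as about the same. The substituted carbon at substituted carbon path and the substituted carbon at unsubstituted carbon path lie too close to name a winner.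

The products come next. For the ring with one carbon between aryl group and arm, the calculation gives a reaction energy on the substituted carbon at unsubstituted carbon path of -98.9 kcal/mol in electronic energy between the separate, relaxed molecules of the two sides at ωB97M-V/def2-TZVP//B3LYP-D3(BJ)/def2-SVP in the gas phase. The ring with the two groups on neighbouring carbons comes to a reaction energy on the substituted carbon at substituted carbon path of -97.9 kcal/mol in electronic energy between the separate, relaxed molecules of the two sides at ωB97M-V/def2-TZVP//B3LYP-D3(BJ)/def2-SVP in the gas phase.

The two saddle points can also be laid side by side atom by atom. At the aryl-bearing carbon, the charge on C3 at the transition state of the substituted carbon at unsubstituted carbon path, 0.03 e, is more positive than that at the transition state of the substituted carbon at substituted carbon path, 0.00 e. At the methylene end, the charge on C5 at the transition state of the substituted carbon at substituted carbon path, -0.22 e, is more positive than that at the transition state of the substituted carbon at unsubstituted carbon path, -0.26 e.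

The two barriers can be read once more, now from the calculations behind the geometries: the barrier in electronic energy above the separated molecules at B3LYP-D3(BJ)/def2-SVP in the gas phase on the substituted carbon at unsubstituted carbon path, 3.2 kcal/mol, and that on the substituted carbon at substituted carbon path, 2.5 kcal/mol, are about the same.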